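Start with what the forecaster could see, and what not. It had the drawn structures, the list of bonds that change, the method and the medium. It had no energy, no distance, no bond order. You are in the same position for the next few minutes, so look at the molecule with me.

The reactant is `C[C:9]1=[C:8](C2OCCO2)[CH2:1][S:6](=O)(=O)[CH2:7]1`. It holds a five-membered ring made of the sulfur atom S6, the two methylene carbons C1 and C7, and the two doubly bonded carbons C8 and C9. S6 carries two oxygen atoms. C9 bears a methyl group and C8 bears a cyclic acetal. What has to happen? C1-S6 breaks and C7-S6 breaks, and sulfur dioxide, `O=S=O`, leaves. What remains is the open chain `C[C:9]([C:8](C1OCCO1)=[CH2:1])=[CH2:7]`. In it C1-C8 rises to a double bond and C9-C7 rises to a double bond, while C8-C9 drops to a single bond.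

Now the reasoning from the structures alone. The forecaster reasoned that the sulfur fragment should leave in one allowed event involving six electrons, with no ionic stop on the way. The forecaster argued that the methyl group and the acetal should act only indirectly, since they stand on C8 and C9 and not on the carbons that let go of sulfur. It thought that their helping and hindering effects would nearly cancel, so the barrier was expected to lie close to that of the parent ring without substituents. For the two distances, the forecaster expected a small difference, with C1-S6 the longer of the two. It reasoned that the carbon next to the acetal-bearing position should take up the new double-bond character somewhat better. And where on the path should the saddle point lie? The forecaster judged that the stretch of the breaking bonds and the partial shift of the carbon-carbon bonds would put it in the middle.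

Turn to the calculation, geometry before energy. Both bonds to sulfur begin alike, with a C1-S6 distance of 1.83 Å at the reactant end of the path and a C7-S6 distance of 1.83 Å. How long is the bond beside the acetal-bearing carbon at the top? The optimised saddle point has a C1-S6 distance of 2.44 Å at the transition state. The forecast of 2.40 Å for C1-S6 came out 0.04 Å too short, which counts as a hit. On the methyl side of the ring you find a C7-S6 distance of 2.16 Å. As for this second distance, the forecast of 2.32 Å for C7-S6 came out 0.16 Å too long.

Next, the height of the climb. You need a convention before any energy means something: the level is ωB97X-D/def2-SVP//B3LYP-D3(BJ)/def2-SVP in the gas phase and the energies are given in electronic energy, unless something else is named; a barrier is counted from the reactant at its lowest located minimum. With that fixed, the extrusion has a barrier of 28.5 kcal/mol in electronic energy above the reactant at its lowest located minimum at ωB97X-D/def2-SVP//B3LYP-D3(BJ)/def2-SVP in the gas phase. The blind forecast of 32.0 kcal/mol for the barrier in electronic energy above the reactant at its lowest located minimum at ωB97X-D/def2-SVP//B3LYP-D3(BJ)/def2-SVP in the gas phase came out 3.5 kcal/mol too high. Across the whole step the computation arrives at a reaction energy in electronic energy between the separate, relaxed molecules of the two sides at ωB97X-D/def2-SVP//B3LYP-D3(BJ)/def2-SVP in the gas phase that comes to 14.9 kcal/mol.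

Finally, how far along is the saddle point? A word on the yardstick: by bond order is meant the Wiberg bond order in the IAO basis, by charge the IAO charge, at B3LYP-D3(BJ)/def2-SVP. By that yardstick C1-S6 stands at 62% of its change in bond order at the transition state, and C7-S6 stands at 44% of its change in bond order. The carbon frame at the same point shows C1-C8 with a bond order of 1.42, C9-C7 with a bond order of 1.30 and C8-C9 with a bond order of 1.42. For the pair of bonds to sulfur, on average the two breaking bonds stand at 53% of their change in bond order. On the position of the saddle point, the blind forecast that the transition state would be central holds: the transition state is central.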